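As drawn, the diene `C[C:5]1=[CH:7][CH:6]=[CH:1]C1` is a five-membered carbocycle whose diene carbons run from C5 through C7 and C6 to C1. C5 bears a methyl group, C1 a hydrogen, and a ring methylene joins the two ends. In the alkene `O=[N+]([O-])[CH:2]=[CH2:3]` the nitro group sits on C2, and C3 is a plain methylene end. Two bonds form, C5-C2 and C1-C3, giving the bicyclic product `C[C@:5]12C[C@H:1]([CH:6]=[CH:7]1)[CH2:3][C@H:2]2[N+](=O)[O-]`, in which C5 has become a quaternary carbon next to the nitro-bearing C2. At the exo transition state the reacting atoms make up a ring of six.

From the structures the forecaster reasoned that the nitro group should make the alkene a good partner for this diene, so that the climb should lie under that of a plain alkene. It reasoned that joining C2 to the methyl-bearing C5 would be the electronically better pairing, but that the new quaternary centre would push the exo barrier up somewhat. The forecaster expected a strong release of energy from trading two pi bonds for two sigma bonds, and it thought that the lost conjugation of both partners would trim this.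

A convention is needed before any energy: the level is ωB97M-V/def2-TZVP//B3LYP-D3(BJ)/def2-SVP in the gas phase and the energies are given in electronic energy, unless something else is named; a barrier is counted from the separated molecules. For the saddle point the calculation finds a barrier of 9.7 kcal/mol in electronic energy above the separated molecules at ωB97M-V/def2-TZVP//B3LYP-D3(BJ)/def2-SVP in the gas phase. The blind forecast of 14.0 kcal/mol for the barrier in electronic energy above the separated molecules at ωB97M-V/def2-TZVP//B3LYP-D3(BJ)/def2-SVP in the gas phase lies 4.3 kcal/mol over the calculated value. On the energy of the whole step, the blind forecast of -31.0 kcal/mol for the reaction energy in electronic energy between the separate, relaxed molecules of the two sides at ωB97M-V/def2-TZVP//B3LYP-D3(BJ)/def2-SVP in the gas phase lies 3.8 kcal/mol over the calculated value.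

The same saddle point can be quoted in other kinds of energy. With vibrational terms added one obtains a barrier of 11.9 kcal/mol in electronic energy with zero-point energy above the separated molecules at ωB97M-V/def2-TZVP//B3LYP-D3(BJ)/def2-SVP in the gas phase, and next a barrier of 10.9 kcal/mol in enthalpy above the separated molecules at ωB97M-V/def2-TZVP//B3LYP-D3(BJ)/def2-SVP in the gas phase. The free energy of activation is the difference in free energy between the transition state and the chosen starting point, at a stated standard state. In its harmonic form the result is a barrier of 25.6 kcal/mol in free energy (harmonic, 1 atm) above the separated molecules at ωB97M-V/def2-TZVP//B3LYP-D3(BJ)/def2-SVP in the gas phase. Treating the low modes differently and changing the standard state leads to a barrier of 23.8 kcal/mol in free energy (low modes after Grimme, 1 M) above the separated molecules at ωB97M-V/def2-TZVP//B3LYP-D3(BJ)/def2-SVP in the gas phase.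

There remains the starting point of the count. Taking the two partners already associated, the computed value is a barrier of 15.7 kcal/mol in electronic energy above the complex of the two partners at ωB97M-V/def2-TZVP//B3LYP-D3(BJ)/def2-SVP in the gas phase.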